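The groups at the reacting atoms can be read straight from the reaction as drawn, `CC(=O)[N-:5]/[N+:7](C)=[N:2]/C.FC(F)(F)[C:8]#[CH:3]>>CC(=O)[N:5]1[N:7](C)[N:2](C)[C:8](C(F)(F)F)=[CH:3]1`. The step drawn here, read from left to right, is a 1,3-dipolar cycloaddition of an azimine to an alkyne.

The azimine, `C/[N:2]=[N+:7](\C)[N-:5]C(C)=O`, is an open chain of three nitrogen atoms, N5, N7 and N2, with N7 in the middle. N5 is one end of the chain. It carries the formal negative charge and an acetyl group, and the carbonyl carbon of that group stands directly on this reacting nitrogen. N7 carries the formal positive charge and a methyl group. N2, the other end of the chain, carries a methyl group as well and is joined to N7 by a double bond as drawn. Each of the three nitrogens thus bears one substituent: an acetyl group at N5, and a methyl group at N7 and at N2.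

The alkyne, `[CH:3]#[C:8]C(F)(F)F`, offers the two carbons of its triple bond, C8 and C3. C8 carries a trifluoromethyl group, so three fluorine atoms stand one carbon away from this reacting atom. C3 carries a hydrogen atom as its one substituent. The two ends of the alkyne therefore differ as drawn, and so do the two ends of the nitrogen chain.

The product, `CC(=O)[N:5]1[CH:3]=[C:8](C(F)(F)F)[N:2](C)[N:7]1C`, is a five-membered ring of three nitrogen atoms and two carbon atoms. Reading the bonds across the arrow, two bonds form in this step: N2-C8 and N5-C3. N2-N7 drops to a single bond. C8-C3, a triple bond in the alkyne, stands as a double bond in the product. N7 takes on no new partner, and it keeps its methyl group. The formal charges on N5 and N7 are absent from the drawn product, where each ring nitrogen has three single bonds.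

The two chain ends can meet the two alkyne carbons in two ways, and the drawing gives one of them. It gives connectivity and nothing on the path between its two ends. In the product, C8 with its trifluoromethyl group is bonded to N2 with its methyl group, and C3 with its hydrogen is bonded to N5 with its acetyl group.

A bond's progress is the share made of its change in Wiberg bond order from end to end of the path; the energies, electronic, in the gas phase, at B3LYP-D3(BJ)/def2-SVP, count from the complex of the two partners. The step has a barrier of 11.8 kcal/mol and a reaction energy of -54.0 kcal/mol. The saddle point has N2-C8 at 2.29 Å (bond order 0.26) and N5-C3 at 2.06 Å (bond order 0.36). The 158 steps of its class, computed alike, have a median of 30% for how far the two forming bonds have come at the saddle point, and eight of ten lie between 28% and 32%; here it is 28% on the mean: this step lies at the lower edge of that span, within a point of its end. These steps split at their median reaction energy, -51.5 kcal/mol: the more downhill half has its saddle points at a median of 29%, the other half at 30%: within a point of each other: in this class the two halves do not part; this step is of the more downhill half. Over 87 classes computed alike the classes' saddle points lie at a median of 27% in the most downhill third of the classes, by their median reaction energies (-107.9 kcal/mol to -31.5 kcal/mol), of 39% in the middle third and of 51% in the third at the uphill end (-9.5 kcal/mol to +39.7 kcal/mol); this step's class, at -51.5 kcal/mol, stands in the first third; for related steps textbooks know this direction, the more downhill the earlier the saddle point, as the Hammond postulate. Eight of ten or more of the steps of this step's class keep within 2 points of its median; allow for as much on a next step of the class.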